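Start with what the forecaster could see. It saw the two structures, the bonds that change, the level, the medium and what was asked. It saw no number of the calculation. I begin from the same place and read the drawing.

The step as drawn is `COC(=O)[CH:8]=[N+:6]=[N-:9].O=C(C(F)(F)F)[C:7]1=[CH:2]CCC1>>COC(=O)[C@@H:8]1[N:6]=[N:9][C@@H:2]2CCC[C@:7]12C(=O)C(F)(F)F`. As drawn, from left to right, this step is a 1,3-dipolar cycloaddition of a diazo compound to an alkene. Partner A is `COC(=O)[CH:8]=[N+:6]=[N-:9]`, which bears N6, C8 and N9, and partner B is `O=C([C:7]1=[CH:2]CCC1)C(F)(F)F`, which bears C2 and C7.

I take partner A atom by atom. C8 carries one hydrogen and the ester group. N6 sits between C8 and N9, with a formal positive charge. N9 is the terminal atom, with a formal negative charge. Now partner B. C7 and C2 share the double bond. C7 carries the trifluoroacetyl group, and C2 carries a hydrogen. The ring of partner B has five atoms.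

Next, what must change. Two bonds form: C8-C7 and N9-C2. C8-N6 drops to a single bond. C7-C2 drops to a single bond. In the product C7 is bonded to four carbons: C8, C2, a ring methylene and the carbonyl carbon of the trifluoroacetyl group. C8 keeps its ester group. The product has two fused rings.

Now the forecaster's reasoning. The forecaster reasoned that C8-C7 joins two substituted carbons. It reasoned that this bond should therefore be the longer of the two at the transition state, and that N9-C2 should run ahead. The forecaster expected both forming bonds to be still long at that point. The forecaster thought the trisubstituted alkene and the bicyclic product would raise the barrier. It reasoned that the acceptor on partner B would partly compensate. The forecaster judged that the reaction would be only moderately exergonic. It concluded that the transition state would be central.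

Now the computed path. The path runs in one stage. I go to the saddle point and take the carbon-carbon contact. The optimised structure has C8-C7 measuring 2.33 Å at the transition state. The forecast of 2.40 Å for C8-C7 was 0.07 Å too long, which counts as a hit. Then the contact at nitrogen. The same structure has N9-C2 measuring 1.98 Å. The forecast of 2.15 Å for N9-C2 was 0.17 Å too long. I want a scale for these two contacts, so I go to the end of the path. There the calculation has C8-C7 measuring 1.56 Å at the product end of the path and N9-C2 measuring 1.47 Å.

Lengths alone leave open how far each bond has come. I need bond orders. The charges are IAO charges and the bond orders are of Wiberg's kind, in the IAO basis, at B3LYP-D3(BJ)/def2-SVP. The saddle point carries C8-C7 with a bond order of 0.30 at the transition state and N9-C2 with a bond order of 0.46. Now the bonds of the two partners that lose order. There I read C8-N6 with a bond order of 1.26, C7-C2 with a bond order of 1.35 and N6-N9 with a bond order of 2.23. Measured along the path, C8-C7 stands at 32% of its change in bond order, and N9-C2 stands at 46% of its change in bond order. On average the two forming bonds stand at 39% of their change in bond order. On the look of the saddle point: the blind forecast that the transition state would be central does not hold: the transition state is early.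

Charges next, at the two ends of partner A. The path opens with -0.28 e on C8 at the reactant end of the path and comes to -0.16 e on C8 at the transition state. For the terminal nitrogen the pair is -0.08 e on N9 at the reactant end of the path and -0.04 e on N9 at the transition state.

Energy last. Unless something else is named, an energy here is a free energy (low modes after Grimme, 1 M) at ωB97M-V/def2-TZVP on geometries from B3LYP-D3(BJ)/def2-SVP in the gas phase and a barrier is counted from the complex of the two partners. What does bending the partners into shape cost? The electronic distortion energy of partner A at B3LYP-D3(BJ)/def2-SVP in the gas phase, 24.8 kcal/mol, is larger than that of partner B, 11.2 kcal/mol. Then the balance of bending and bonding. The 24.8 kcal/mol of electronic energy to distort partner A, the 11.2 kcal/mol of electronic energy to distort partner B and the electronic interaction energy of -25.2 kcal/mol between them add up to the barrier of 10.8 kcal/mol in electronic energy above the separated molecules at B3LYP-D3(BJ)/def2-SVP in the gas phase. Where does the path end? It closes with a -15.9 kcal/mol reaction energy at ωB97M-V/def2-TZVP//B3LYP-D3(BJ)/def2-SVP in the gas phase, in free energy (low modes after Grimme, 1 M), between the minima at the two ends of the path. One number remains, the climb from the complex. The calculation gives a barrier of 25.1 kcal/mol at ωB97M-V/def2-TZVP//B3LYP-D3(BJ)/def2-SVP in the gas phase, in free energy (low modes after Grimme, 1 M), above the complex of the two partners. The blind forecast of 22.0 kcal/mol for the barrier in free energy (low modes after Grimme, 1 M) above the complex of the two partners at ωB97M-V/def2-TZVP//B3LYP-D3(BJ)/def2-SVP in the gas phase was 3.1 kcal/mol too low.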